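What can be read off these four rings before anything is computed? Take the fluoro member, `COC(=O)[C:8]1=[C:3](F)[N:7](C)[C:10](=[O:6])[C:1]1=[O:2]`. The ring has five atoms: C1, C8, C3, N7 and C10. N7 bears a methyl group and stands between C3 and C10. C10 is a carbonyl carbon with O6 on it, and it is bonded to C1, a second carbonyl carbon with O2 on it. C8 bears the ester group and is joined by a double bond to C3. C3 bears the group that varies.

What has to happen is written in the two sides of `COC(=O)[C:8]1=[C:3](F)[N:7](C)[C:10](=[O:6])[C:1]1=[O:2]>>COC(=O)[C:8](/[C:3](F)=[N:7]/C)=[C:1]=[O:2].[C-:10]#[O+:6]`. N7-C10 breaks and C10-C1 breaks, and C10 leaves with O6 as carbon monoxide. N7-C3 rises to a double bond, C1-C8 rises to a double bond, C10-O6 rises to a triple bond, and C8-C3 drops to a single bond. An open chain remains, with a ketene at C1 and an imine at C3. All four members share this change.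

Only the group on C3 differs, and C3 is bonded to N7, one end of a bond that breaks. Three members carry a halogen there: the fluoro member, the chloro member `COC(=O)[C:8]1=[C:3](Cl)[N:7](C)[C:10](=[O:6])[C:1]1=[O:2]` and the bromo member `COC(=O)[C:8]1=[C:3](Br)[N:7](C)[C:10](=[O:6])[C:1]1=[O:2]`. The methoxy member `COC(=O)[C:8]1=[C:3](OC)[N:7](C)[C:10](=[O:6])[C:1]1=[O:2]` carries an oxygen on C3, with a methyl group on that oxygen.

Can a group on no breaking bond change the height of the barrier at all, and in what order? The forecaster reasoned that the group on C3 and N7 would both feed electron density through the double bond to C8 into the C1 carbonyl and the ester group. It reasoned that a strong donor would stabilise the ring, and that the open chain would give this stabilisation up. The forecaster judged that a stronger donor would therefore mean a higher barrier. It judged that the methoxy group would be the strongest donor, with fluorine next, then chlorine, then bromine. The forecaster expected that the barriers would rise from the bromo member through the chloro member and the fluoro member to the methoxy member.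

Before any energy is weighed, the terms have to be fixed: what follows is electronic energy at ωB97M-V/def2-TZVP on geometries from B3LYP-D3(BJ)/def2-SVP in the gas phase wherever nothing else is named, with each barrier counted from the reactant at its lowest located minimum. The blind forecast that the barriers would rise in the order the bromo member, the chloro member, the fluoro member and the methoxy member does not hold: in rising order of the barrier in electronic energy above the reactant at its lowest located minimum at ωB97M-V/def2-TZVP//B3LYP-D3(BJ)/def2-SVP in the gas phase: the fluoro member, 36.6 kcal/mol; the bromo member, 39.6 kcal/mol, and the chloro member, 39.8 kcal/mol, about the same; the methoxy member, 43.3 kcal/mol.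

How wide is that spread, and does it depend on the method? The calculation has a range of 6.7 kcal/mol between the lowest and the highest value of the barrier in electronic energy above the reactant at its lowest located minimum at ωB97M-V/def2-TZVP//B3LYP-D3(BJ)/def2-SVP in the gas phase in the series. Beside it stands a range of 8.0 kcal/mol between the lowest and the highest value of the barrier in electronic energy above the reactant at its lowest located minimum at B3LYP-D3(BJ)/def2-SVP in the gas phase in the series.

Where on the path does the saddle point lie? One term needs fixing for that question: by bond order is meant the Wiberg bond order in the IAO basis, at B3LYP-D3(BJ)/def2-SVP. The transition state is late in all four members. Counted in bond order, the two breaking bonds have made 71% of their change in bond order on average at the transition state of the fluoro member, and the two breaking bonds have made 70% of their change in bond order on average at the transition state of the chloro member. For the remaining pair, the two breaking bonds have made 70% of their change in bond order on average at the transition state of the bromo member, and the two breaking bonds have made 73% of their change in bond order on average at the transition state of the methoxy member.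

How evenly do the two breaking bonds change? The optimised structures give a synchronicity of 0.95 at the transition state of the fluoro member and a synchronicity of 0.94 at the transition state of the chloro member. Next come a synchronicity of 0.93 at the transition state of the bromo member and a synchronicity of 0.99 at the transition state of the methoxy member.

What do the distances themselves say? Starting from the carbon-carbon bond that breaks, in rising order of the length of C10-C1 at the transition state: the bromo member, 2.17 Å, and the chloro member, 2.18 Å, and the fluoro member, 2.20 Å, about the same; the methoxy member, 2.26 Å. For the bond to nitrogen, the saddle points show an N7-C10 distance of 2.11 Å at the transition state of the fluoro member and an N7-C10 distance of 2.10 Å at the transition state of the chloro member. With them go an N7-C10 distance of 2.10 Å at the transition state of the bromo member and an N7-C10 distance of 2.12 Å at the transition state of the methoxy member.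

One thing remains to be known: what does the whole change cost, from the ring to the open chain and carbon monoxide? The calculation puts down a reaction energy of 21.6 kcal/mol in electronic energy between the separate, relaxed molecules of the two sides at ωB97M-V/def2-TZVP//B3LYP-D3(BJ)/def2-SVP in the gas phase for the fluoro member. Next comes a reaction energy of 24.3 kcal/mol in electronic energy between the separate, relaxed molecules of the two sides at ωB97M-V/def2-TZVP//B3LYP-D3(BJ)/def2-SVP in the gas phase for the chloro member. Beside these stands a reaction energy of 23.3 kcal/mol in electronic energy between the separate, relaxed molecules of the two sides at ωB97M-V/def2-TZVP//B3LYP-D3(BJ)/def2-SVP in the gas phase for the bromo member. There is also a reaction energy of 30.4 kcal/mol in electronic energy between the separate, relaxed molecules of the two sides at ωB97M-V/def2-TZVP//B3LYP-D3(BJ)/def2-SVP in the gas phase for the methoxy member.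

Does the reaction energy go along with the barrier here?

Among the four members, in every pair that differs in both, the lower barrier in electronic energy above the reactant at its lowest located minimum at ωB97M-V/def2-TZVP//B3LYP-D3(BJ)/def2-SVP in the gas phase goes with the lower reaction energy between the separate, relaxed molecules of the two sides.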